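`CCC[C:3]#[N+:4][S-:5].CS[CH:1]=[CH2:9]`

A propyl group sits on C3 of `CCC[C:3]#[N+:4][S-:5]`, and a methylthio group sits on C1 of `CS[CH:1]=[CH2:9]`, whose other alkene carbon, C9, is a methylene end. The product side is `CCC[C:3]1=[N:4][S:5][C@H:1](SC)[CH2:9]1`. As drawn, from left to right, this step is a 1,3-dipolar cycloaddition of a nitrile sulfide to an alkene. In the nitrile sulfide, C3 is triply bonded to N4, which carries a formal positive charge, and N4 is singly bonded to S5, which carries a formal negative charge. The alkene partner, methyl vinyl sulfide, has its double bond between C1 and C9. The product is a neutral molecule with a five-membered ring that holds one nitrogen and one sulfur. Two bonds are new on the product side: C3-C9 forms and S5-C1 forms. No bond is gone entirely. C9-C1 drops to a single bond, and the bond between C3 and N4 stands as a double bond in the product. C1 is a stereocentre as drawn, with S5, C9, the methylthio sulfur and one hydrogen on it. C9 carries two hydrogens, and C3 carries the propyl group. The geometries come from B3LYP-D3(BJ)/def2-SVP and stay the same at both levels; electronic energies in the gas phase are used throughout; by reaction energy is meant the difference between the separate, relaxed molecules of the two sides. This step's reaction energy reads -35.1 kcal/mol at B3LYP/def2-SVP and -45.5 kcal/mol at B3LYP-D3(BJ)/def2-SVP: the reaction energy shifts by -10.4 kcal/mol. For this class (792 counted steps), the shift has a median of -10.1 kcal/mol, eight of ten from -11.9 kcal/mol to -8.1 kcal/mol; this step, one of those counted, lies inside that span. As to a further step of the class, take 10.1 kcal/mol off the value at B3LYP/def2-SVP, and the result estimates its reaction energy at B3LYP-D3(BJ)/def2-SVP, usually to within 2.0 kcal/mol (how far the span above reaches from its median); the margin is on the shift between the two levels alone, not on how accurate either level is. This step by the rule: -35.1 kcal/mol less 10.1 kcal/mol comes to -45.2 kcal/mol; at B3LYP-D3(BJ)/def2-SVP the calculation gives -45.5 kcal/mol, a gap of 0.3 kcal/mol, inside the margin.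

How often such an estimate holds was counted on some computed cases of the class; for further cases it may hold less often.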